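`COC[N:8]=[N+:7]=[N-:3].c1coc(C[C:5]#[CH:1])n1>>COC[n:8]1[n:7][n:3][c:5](Cc2ncco2)[cH:1]1`

`C=CC[N:8]=[N+:7]=[N-:3].c1coc(C[C:5]#[CH:1])n1>>C=CC[n:8]1[n:7][n:3][c:5](Cc2ncco2)[cH:1]1`

Each of the two reactions drawn here, read from left to right, is a 1,3-dipolar cycloaddition of an azide to an alkyne.

What stays the same in both reactions is the alkyne and the azide chain. The alkyne is terminal: C1 carries a hydrogen, C5 carries a methylene, and that methylene links to the carbon between oxygen and nitrogen of an oxazole ring. The azide chain is three nitrogens in a row, N8, N7 and N3, with a formal positive charge on N7 and a formal negative charge on N3. Two bonds form: N8-C1 at one end of the chain and N3-C5 at the other. As drawn, no bond breaks. The one group that is changed sits directly on N8, an atom that gains a bond. In the methoxymethyl member it is a methylene bearing a methoxy group, with an ether oxygen one carbon away from N8. In the allyl member it is a methylene bearing a vinyl group, whose carbon-carbon double bond forms no new bond as drawn. The oxazole ring stays untouched. Each product is a triazole, a five-membered ring of N8, N7, N3, C5 and C1, with the changed group on N8, the oxazolylmethyl arm on C5 and the hydrogen on C1.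

All barriers here come from one level, B3LYP-D3(BJ)/def2-SVP, in the gas phase; one set of geometries, from B3LYP-D3(BJ)/def2-SVP, serves both kinds of energy, and the harmonic frequencies come from there too; at 1.0 kcal/mol or less a gap counts as too close to call; either member's barrier starts from the separated molecules; a zero-point-corrected energy holds the electronic energy and the zero-point energy of the harmonic vibrations.

In electronic energy the calculation gives 13.2 kcal/mol for the methoxymethyl member and 12.0 kcal/mol for the allyl member; between the two lies a gap of 1.2 kcal/mol, the allyl member being the lower.

The barriers in the zero-point-corrected energy are 13.8 kcal/mol for the methoxymethyl member and 12.8 kcal/mol for the allyl member; at 1.0 kcal/mol apart the two are too close to call.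

Between electronic energy and the zero-point-corrected energy the two barriers move by +0.6 kcal/mol (the methoxymethyl member) and +0.8 kcal/mol (the allyl member); the allyl member's barrier less the methoxymethyl member's makes a gap of -1.2 kcal/mol before the change and of -1.0 kcal/mol after, a move of 0.2 kcal/mol.

Among 420 counted pairs that 327 reactions of the class form, a gap moves by 0.1 kcal/mol in the median where a barrier moves by 0.7 kcal/mol (sizes alone), and by 0.2 kcal/mol or less in eight pairs of ten; counted over the 226 pairs whose gap is called in electronic energy: the same order in the zero-point-corrected energy in 208, the other order in none, too close to call in 18; this pair is one of those counted.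

Should a further pair of this class come up, carry the gap over from electronic energy to the zero-point-corrected energy unchanged and allow 0.2 kcal/mol, which covers eight cases of ten; a single barrier is another matter: its median move, 0.7 kcal/mol, is at least twice the gap's, 0.1 kcal/mol; the 0.2 kcal/mol comes from the spread of the gaps' moves and says nothing of the error of the harmonic treatment.

With 0.2 kcal/mol, the move of this pair's gap lies within the allowance of 0.2 kcal/mol; and the order that is called in electronic energy cannot be called in the zero-point-corrected energy.

How often such an estimate holds was counted on some computed cases of the class; for further cases it may hold less often.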